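`COC(=O)[C:5]1(C(=O)OC)[CH2:9][N:7]1c1cccc(Cl)c1`

Reading the groups off the drawing: C5 carries two methyl ester groups, each joined to it through its carbonyl carbon; N7 carries a phenyl ring with a chlorine meta to the nitrogen; C9 carries two hydrogens. The step with its labels: `COC(=O)[C:5]1(C(=O)OC)[CH2:9][N:7]1c1cccc(Cl)c1>>COC(=O)[C-:5](C(=O)OC)[N+:7](c1cccc(Cl)c1)=[CH2:9]`. As drawn, from left to right, this step is a ring opening of an aziridine to an azomethine ylide.

Start with the reactant. Its core is a three-membered ring made of N7, C5 and C9, so one nitrogen and two carbons. N7 has three neighbours, C5, C9 and the ipso carbon of the aryl ring, and it bears no hydrogen. C5 has four neighbours, N7, C9 and the two carbonyl carbons, and it bears no hydrogen either. The whole molecule is drawn with no formal charge on any atom.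

Now the bonds that change, of which there are two. C5-C9 breaks, so the three-membered ring opens and the two carbons end up linked only through nitrogen. N7-C9 rises to a double bond. N7 and C5 stay joined by a single bond as drawn, which leaves an open chain running C5, N7, C9 with nitrogen in the middle.

What is new in the product: N7 now bears a formal positive charge, C5 bears a formal negative charge and keeps both ester groups, and C9 is a terminal methylene end. The two charges cancel, so the product is neutral overall. The ester groups, the aryl ring and all the hydrogens are drawn the same on both sides, and the two molecules are isomers.

Barriers from the reactant at its lowest located minimum, in electronic energy, in the gas phase, on geometries optimised at B3LYP-D3(BJ)/def2-SVP. -0.3 kcal/mol: by so much this step's barrier moves from B3LYP-D3(BJ)/def2-SVP, 28.9 kcal/mol, to B3LYP-D3(BJ)/def2-TZVP, 28.6 kcal/mol. Of its class 57 steps are computed alike: for them that move has a median of +0.6 kcal/mol, and eight of ten lie between 0.0 kcal/mol and +0.6 kcal/mol: this step lies under the lower end of that span. What to allow for on a next step of this class computed alike: 0.6 kcal/mol around the barrier at B3LYP-D3(BJ)/def2-SVP with the class's median added, as in eight of ten or more of these steps. Tried on this step: 29.5 kcal/mol expected, 28.6 kcal/mol found at B3LYP-D3(BJ)/def2-TZVP: off by 0.9 kcal/mol, outside the allowance.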